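Question: what does "the barrier" mean for the addition of `CCC=O` to `C=CC(=C)Br`, and how does its value depend on the kind of energy quoted?

Start with the structures as drawn. In `Br[C:6]([CH:1]=[CH2:8])=[CH2:7]` the four carbons C7, C6, C1 and C8 form the diene; bromine sits on the inner carbon C6, and C7 and C8 are methylene ends. In `CC[CH:5]=[O:3]` the carbonyl carbon C5 carries an ethyl group and a hydrogen, next to O3. To reach `CC[C@H:5]1[CH2:7][C:6](Br)=[CH:1][CH2:8][O:3]1`, C7-C5 forms and C8-O3 forms. C6-C1 rises to a double bond, while C7-C6, C1-C8 and C5-O3 each drop to a single bond. The reacting atoms form a ring of six at the transition state, in the endo shape.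

From the structures alone, the forecaster reasoned that a plain aliphatic aldehyde without a Lewis acid should be a poor partner for a diene. It thought that the bromine would do nothing useful for the diene's readiness to react. The forecaster expected the climb to be costly on these counts. For the reaction energy, the forecaster argued that the strong carbonyl pi bond would be only partly repaid by the new ring bond to oxygen, so that the release should stay below that of an all-carbon cycloaddition.

Now the convention: the level is ωB97M-V/def2-TZVP//B3LYP-D3(BJ)/def2-SVP in the gas phase and the energies are given in electronic energy, unless something else is named; a barrier is counted from the separated molecules. The saddle point stands at a barrier of 25.4 kcal/mol in electronic energy above the separated molecules at ωB97M-V/def2-TZVP//B3LYP-D3(BJ)/def2-SVP in the gas phase. On this height, the blind forecast of 31.0 kcal/mol for the barrier in electronic energy above the separated molecules at ωB97M-V/def2-TZVP//B3LYP-D3(BJ)/def2-SVP in the gas phase lies 5.6 kcal/mol over the calculated value. The blind forecast of -17.0 kcal/mol for the reaction energy in electronic energy between the separate, relaxed molecules of the two sides at ωB97M-V/def2-TZVP//B3LYP-D3(BJ)/def2-SVP in the gas phase lies 11.3 kcal/mol over the calculated value.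

The same saddle point then yields other values. Zero-point energy is the vibrational energy that a molecule keeps even in its ground vibrational state. Including it, going from electronic energy to electronic energy with zero-point energy at B3LYP-D3(BJ)/def2-SVP in the gas phase raises the barrier, counted from the separated molecules, by 2.2 kcal/mol. With thermal terms, the calculation gives a barrier of 26.5 kcal/mol in enthalpy above the separated molecules at ωB97M-V/def2-TZVP//B3LYP-D3(BJ)/def2-SVP in the gas phase. The next kind is the free energy, where one finds a barrier of 41.0 kcal/mol in free energy (harmonic, 1 atm) above the separated molecules at ωB97M-V/def2-TZVP//B3LYP-D3(BJ)/def2-SVP in the gas phase. Treating the low modes differently leads to a barrier of 41.3 kcal/mol in free energy (low modes after Grimme, 1 atm) above the separated molecules at ωB97M-V/def2-TZVP//B3LYP-D3(BJ)/def2-SVP in the gas phase. Changing the standard state of the harmonic value leaves a barrier of 39.1 kcal/mol in free energy (harmonic, 1 M) above the separated molecules at ωB97M-V/def2-TZVP//B3LYP-D3(BJ)/def2-SVP in the gas phase.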